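`C=CC[N+:1](=[CH2:2])[O-:4].FC(F)(F)C(F)(F)[CH:6]=[CH2:5]>>C=CC[N:1]1[CH2:2][CH2:5][C@H:6](C(F)(F)C(F)(F)F)[O:4]1`

`C=CC[N+:1](=[CH2:2])[O-:4].C1CC1[CH:6]=[CH2:5]>>C=CC[N:1]1[CH2:2][CH2:5][C@H:6](C2CC2)[O:4]1`

The two reactions shown share their class: either one, taken from left to right as drawn, is a 1,3-dipolar cycloaddition of a nitrone to an alkene.

One swap separates the two drawings: the pentafluoroethyl member has a pentafluoroethyl group on C6, and the cyclopropyl member has a cyclopropyl group there. Left-hand side, both members: two separate molecules. One is the nitrone, with an allyl group on N1, a double bond from N1 to the methylene carbon C2, and O4 attached to N1. N1 carries the formal positive charge, O4 the formal negative one. The other molecule is the alkene, with a terminal methylene carbon C5 doubly bonded to C6, and C6 bears the swapped group. Right-hand side, both members: one neutral molecule containing a five-membered ring that runs N1, C2, C5, C6, O4 and back to N1. New on this side are C2-C5 and O4-C6, so two bonds form and the ring closes. No atom pair loses its connection: C2-N1 drops to a single bond, and C5-C6 drops to a single bond. The formal charges on N1 and O4 are gone. The swapped group stands directly on C6, an atom whose bonds change, on both sides of each reaction. On the left, C6 is an alkene carbon. On the right, it is a ring carbon bonded to O4 and C5, drawn with a defined configuration.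

What is compared throughout is the electronic reaction energy at B3LYP-D3(BJ)/def2-SVP; for both members the reaction energy is taken between the separate, relaxed molecules of the two sides, right-hand side less left-hand side; the same structures, those optimised in the gas phase, are used in both media; two reaction energies within 1.0 kcal/mol of each other are too close to call; otherwise the more negative one is named as the lower.

Taken in the gas phase, the reaction energy is -34.9 kcal/mol in the pentafluoroethyl member's case and -32.2 kcal/mol in the cyclopropyl member's; the two differ by 2.7 kcal/mol, with the pentafluoroethyl member the lower.

The pentafluoroethyl member's reaction energy in a conductor-like polarizable continuum model of toluene amounts to -33.3 kcal/mol, the cyclopropyl member's to -30.5 kcal/mol: a difference of 2.8 kcal/mol, and the pentafluoroethyl member lies lower.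

The difference, the cyclopropyl member's reaction energy less the pentafluoroethyl member's, is what a formal exchange would cost or give: the cyclopropyl member's reaction forwards together with the pentafluoroethyl member's backwards.

From the gas phase to the conductor-like model of toluene, +1.6 kcal/mol is the shift of the pentafluoroethyl member's reaction energy and +1.7 kcal/mol that of the cyclopropyl member's; the difference was +2.7 kcal/mol and becomes +2.8 kcal/mol: a change of 0.1 kcal/mol.

In this class, where 286 pairs of 353 reactions are counted, 0.4 kcal/mol is the median size of a difference's change, 2.1 kcal/mol that of a reaction energy's shift; in eight pairs out of ten the change is 0.7 kcal/mol or less; a lower member can be named in the gas phase in 195 pairs: in the conductor-like model of toluene the same member is lower in 176, the other in none, and the call is too close in 19; that count includes this pair.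

In the case of one more pair from this class, take the difference in the conductor-like model of toluene to be its value in the gas phase: within 0.7 kcal/mol of that value eight times out of ten; the ranking is kept in 176 of 195 ranked pairs; single reaction energies are shifted at least twice as much, 2.1 kcal/mol against 0.4 kcal/mol in the median; the 0.7 kcal/mol reflects how the differences scatter, not how accurate the continuum model is.

Carried over unchanged, this pair's difference would be off by 0.1 kcal/mol, within the 0.7 kcal/mol allowed; in the gas phase as in the conductor-like model of toluene, the lower reaction energy belongs to the pentafluoroethyl member.

How often such an estimate holds was counted on some computed cases of the class; for further cases it may hold less often.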